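`COC(=O)[c:8]1nc[cH:6][n:9][n:1]1.C[C:5]#[CH:7]`

Two bonds have to be made, C8-C7 and C6-C5, and two have to be broken, C8-N1 and N9-C6. The reaction as drawn is `COC(=O)[c:8]1nc[cH:6][n:9][n:1]1.C[C:5]#[CH:7]>>COC(=O)[c:8]1nc[cH:6][c:5](C)[cH:7]1.[N:9]#[N:1]`. The six-membered ring of `COC(=O)[c:8]1nc[cH:6][n:9][n:1]1` holds three nitrogen atoms. N1 and N9 are neighbours in it, C8 carries the ester group and stands next to N1, and C6 stands next to N9. C8 and C6 are separated by two ring atoms on either side. In `[CH:7]#[C:5]C` the triple bond joins C5, which bears the methyl group, to C7, which bears hydrogen. As drawn, C8 is to bond to C7 and C6 to C5. In `COC(=O)[c:8]1[cH:7][c:5](C)[cH:6]cn1` C5 and C7 stand in the ring, and N1 and N9 have left as `N#N`. As drawn, from left to right, this step is a Diels-Alder reaction of a triazine or pyridazine with an alkyne in which dinitrogen leaves in the same kinetic step. From the saddle point the path followed at this level leads down to the aromatic ring and dinitrogen and passes the bicyclic adduct's geometry without stopping at a minimum.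

What the structures leave open is how high the saddle point lies, where it lies on the way, and in what order the four bonds change. The setting, unless another is named: electronic energy, B3LYP-D3(BJ)/def2-SVP, the gas phase, with a barrier measured from the complex of the two partners. The bond orders are of Wiberg's kind, in the IAO basis. At C8 and C6, the two ring carbons that carry all four changing bonds, once 2% of the stretch of the path in which the bonds change lies behind, the electronic energy at B3LYP-D3(BJ)/def2-SVP in the gas phase has come to 16.6 kcal/mol above the complex of the two partners; C8-C7 measures 2.40 Å (bond order 0.11), C6-C5 measures 2.52 Å (0.09), C8-N1 measures 1.35 Å (1.35), N9-C6 measures 1.34 Å (1.42).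

How high is the saddle point? The calculation gives a 24.1 kcal/mol barrier in electronic energy above the complex of the two partners at B3LYP-D3(BJ)/def2-SVP in the gas phase. Beside it stands a 25.9 kcal/mol barrier in electronic energy above the complex of the two partners at ωB97M-V/def2-TZVP//B3LYP-D3(BJ)/def2-SVP in the gas phase. Where does the transition state lie? The transition state lies at 18% of the stretch of the path in which the bonds change. How far have the four bonds changed at that point? The four forming and breaking bonds have made 20% of their change in bond order at the transition state, on average: by that measure (under 40% early, over 60% late) it is early; where it lies on the way, in per cent of the stretch, is another measure. Which of the two breaking bonds, C8-N1 or N9-C6, has come further there? At the transition state, C8-N1 and N9-C6 are about equally far along.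

Do the bonds change together or one after the other? Along the path C8-C7 and C6-C5 change together. Along the path C8-N1 lags behind C8-C7, and along the path N9-C6 lags behind C6-C5. For the two new bonds, C8-C7 reaches half of its change at 30% of the stretch of the path in which the bonds change, and C6-C5 reaches half of its change at 33% of that stretch. For the two breaking bonds, C8-N1 reaches half of its change at 63% of that stretch, and N9-C6 reaches half of its change at 66% of that stretch. The path runs in two stages through a single transition state, with no minimum between them.

Back at C8 and C6, once 99% of the stretch of the path in which the bonds change lies behind, the electronic energy at B3LYP-D3(BJ)/def2-SVP in the gas phase has come to 70.0 kcal/mol below the complex of the two partners; C8-C7 measures 1.42 Å (bond order 1.32), C6-C5 measures 1.41 Å (1.33), C8-N1 measures 2.31 Å (0.08), N9-C6 measures 2.28 Å (0.10). The point at 99% of that stretch is not the path's end: its energy stands 30.8 kcal/mol above the minimum at the product end of the path. The step has a reaction energy of -100.8 kcal/mol in electronic energy between the minima at the two ends of the path at B3LYP-D3(BJ)/def2-SVP in the gas phase.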